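A silicon atom bonded straight to a carbonyl carbon, with an ester group one methylene away from that silicon: these are the groups at the reacting atoms in the reaction as drawn, `CC(=O)OC[SiH2:3][C:4](C)=[O:8]>>CC(=O)OC[SiH2:3][O:8][C:4]C`. As drawn, from left to right, this step is a 1,2-shift of silicon from carbon to oxygen in an acylsilane.

What does each reacting atom carry in the reactant, `CC(=O)OC[SiH2:3][C:4](C)=[O:8]`? Si3 bears two hydrogens, the methylene carbon and C4. C4 is the carbonyl carbon: it bears a methyl group, Si3 and a double bond to O8. O8 is terminal and is bonded to C4 alone.

What lies beyond the reacting atoms? The methylene on Si3 is joined to the single-bonded oxygen of an acetate ester, whose own carbonyl carbon carries another methyl group. This ester group stands outside the labelled atoms, and none of its bonds is among those that change. Neither side of the arrow holds a ring, and neither structure carries a formal charge.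

Which bonds change? Si3-O8 forms. Si3-C4 breaks. C4-O8 drops to a single bond. All three changes lie among the same three atoms, Si3, C4 and O8, in the same step.

What is new in the product, `C[C:4][O:8][SiH2:3]COC(C)=O`? Its new link is the silicon-oxygen bond: O8 now bridges Si3 and C4. Si3 bears O8 in place of C4, beside its two hydrogens and the methylene carbon. C4 is left with two neighbours as drawn, its methyl carbon and O8: it is a carbene carbon.

Both barriers are electronic energies in the gas phase, counted from the reactant at its lowest located minimum, on geometries from B3LYP-D3(BJ)/def2-SVP. This step's barrier is 35.1 kcal/mol at B3LYP/def2-SVP and 36.0 kcal/mol at B3LYP-D3(BJ)/def2-SVP: it moves by +0.9 kcal/mol. For that change the class's median is +1.4 kcal/mol over 77 steps computed alike; eight of ten lie between +0.6 kcal/mol and +2.1 kcal/mol; this step lies inside that span. A next step of this class computed alike: its barrier at B3LYP/def2-SVP plus the class's median, give or take 0.8 kcal/mol, is what to expect at B3LYP-D3(BJ)/def2-SVP: it held in eight of ten or more of these steps. For this step the sum is 36.5 kcal/mol and the barrier at B3LYP-D3(BJ)/def2-SVP 36.0 kcal/mol: 0.5 kcal/mol apart, within the allowance; with nothing added the two barriers lie 0.9 kcal/mol apart; this step is itself among the 77 steps counted.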